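Look at the reacting atoms in `CC[S@:2](=O)[O:6][CH2:9][C:5]#[C:8]COC(C)=O>>CC[S:2](=O)(=[O:6])[C:8](COC(C)=O)=[C:5]=[CH2:9]`: S2 carries an ethyl group and a doubly bonded oxygen, and its remaining single bond goes to O6. O6 is tied to the methylene carbon C9, C9 to the alkyne carbon C5, and C5 through the triple bond to C8, which also bears an acetoxymethyl group.

The step drawn here, read from left to right, is a [2,3] rearrangement of a propargyl sulfinate to an allenyl sulfone.

One bond forms and one breaks: C8-S2 is new, and C9-O6 is lost. At the saddle point S2, O6, C9, C5 and C8 make up a ring of five atoms. In the product, `[CH2:9]=[C:5]=[C:8](COC(C)=O)[S:2](=O)(=[O:6])CC`, O6-S2 rises to a double bond, and S2 bears the ethyl group, two doubly bonded oxygens and C8. C5-C9 rises to a double bond, and C8-C5 is a double bond where the reactant has a triple one. That makes an allene with C5 at its centre, a methylene end at C9, and sulfur and the acetoxymethyl group on C8. S2 is drawn as a stereocentre in the reactant; in the product, with its two oxygens alike, it is none.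

Counted from the reactant at its lowest located minimum: electronic energies, gas phase, geometries from B3LYP-D3(BJ)/def2-SVP throughout. -7.7 kcal/mol: by so much this step's barrier moves from B3LYP-D3(BJ)/def2-SVP, 30.9 kcal/mol, to B3LYP-D3(BJ)/def2-TZVP, 23.2 kcal/mol. In its class the 85 steps computed alike have a median move of -6.2 kcal/mol; eight of ten of those steps lie between -7.2 kcal/mol and -5.6 kcal/mol: this step lies under the lower end of that span. Take the barrier at B3LYP-D3(BJ)/def2-SVP of a next step computed alike and add the median of its class; the barrier at B3LYP-D3(BJ)/def2-TZVP should lie within 1.0 kcal/mol of that: among the steps counted the allowance covered eight of ten or more. The bare distance between this step's two barriers is 7.7 kcal/mol; after the median is added the sum, 24.7 kcal/mol, stands 1.5 kcal/mol away, outside the allowance. None of the 85 steps counted is this step.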